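In the reaction `C/[CH:3]=[CH:7]/[CH:5]=[CH:6]/Cl.Brc1ccc(C[CH:1]=[O:8])cc1>>C[C@H:3]1[CH:7]=[CH:5][C@@H:6](Cl)[O:8][C@@H:1]1Cc1ccc(Br)cc1`, a methyl group sits on C3 and a chlorine on C6, at the two ends of the diene chain, while C1 is the aldehyde carbon, bearing a benzyl group with a para bromine, and O8 is its oxygen.

The step drawn here, read from left to right, is a hetero-Diels-Alder reaction of a diene with a heterodienophile.

Which bonds change? Two bonds form, C3-C1 and C6-O8, and a ring of six atoms closes. C7-C5 rises to a double bond. C3-C7 drops to a single bond, C5-C6 drops to a single bond and C1-O8 drops to a single bond.

What should this cost? From the structures alone one would expect a poor match of partners. The forecaster reasoned that a carbonyl with only an alkyl substituent should be weakly electron-poor. It thought that the chlorine on one end and the methyl on the other should give only a weak push and pull. It argued that a carbonyl partner should be poorer than an alkene because its strong carbon-oxygen pi bond should weaken the orbital interaction. The forecaster concluded that the barrier should be hard to pass.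

What should the step release? The forecaster reasoned that trading a carbon-oxygen pi bond and a carbon-carbon pi bond for two new sigma bonds should release energy. It expected the strong carbonyl pi bond to keep that gain smaller than with an all-carbon partner.

How high is the saddle point? What follows is electronic energy at ωB97M-V/def2-TZVP on geometries from B3LYP-D3(BJ)/def2-SVP in the gas phase, with each barrier counted from the separated molecules, wherever nothing else is named. The transition state computed for this step is the exo one; the endo one lies lower in energy. For this saddle point the calculation finds a 23.7 kcal/mol barrier at ωB97M-V/def2-TZVP//B3LYP-D3(BJ)/def2-SVP in the gas phase, in electronic energy, above the separated molecules. The blind forecast of 30.0 kcal/mol for the barrier in electronic energy above the separated molecules at ωB97M-V/def2-TZVP//B3LYP-D3(BJ)/def2-SVP in the gas phase proved 6.3 kcal/mol too high.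

Does that figure depend on the kind of energy? The first rung of the ladder is a 26.0 kcal/mol barrier at ωB97M-V/def2-TZVP//B3LYP-D3(BJ)/def2-SVP in the gas phase, in electronic energy with zero-point energy, above the separated molecules. The enthalpy of activation is the enthalpy difference between the saddle point and its starting molecules, which includes zero-point energy, thermal motion and the pressure-volume term. The rung for it is a 25.0 kcal/mol barrier at ωB97M-V/def2-TZVP//B3LYP-D3(BJ)/def2-SVP in the gas phase, in enthalpy, above the separated molecules. Free energy brings a 40.4 kcal/mol barrier at ωB97M-V/def2-TZVP//B3LYP-D3(BJ)/def2-SVP in the gas phase, in free energy (harmonic, 1 atm), above the separated molecules. The treatment of low modes gives a 41.2 kcal/mol barrier at ωB97M-V/def2-TZVP//B3LYP-D3(BJ)/def2-SVP in the gas phase, in free energy (low modes after Grimme, 1 atm), above the separated molecules. A change of standard state brings a 38.5 kcal/mol barrier at ωB97M-V/def2-TZVP//B3LYP-D3(BJ)/def2-SVP in the gas phase, in free energy (harmonic, 1 M), above the separated molecules. With both treatments the calculation has a 39.3 kcal/mol barrier at ωB97M-V/def2-TZVP//B3LYP-D3(BJ)/def2-SVP in the gas phase, in free energy (low modes after Grimme, 1 M), above the separated molecules.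

Does the starting point matter? The calculation also reports a 26.9 kcal/mol barrier at ωB97M-V/def2-TZVP//B3LYP-D3(BJ)/def2-SVP in the gas phase, in electronic energy, above the complex of the two partners. The free-energy counterpart is a 32.4 kcal/mol barrier at ωB97M-V/def2-TZVP//B3LYP-D3(BJ)/def2-SVP in the gas phase, in free energy (harmonic, 1 atm), above the complex of the two partners.

How far apart do the two zeros lie? Counted from the complex of the two partners the barrier in electronic energy at B3LYP-D3(BJ)/def2-SVP in the gas phase is 5.7 kcal/mol higher than counted from the separated molecules. The depth of the complex is no sharp number here: in a double-zeta basis close partners borrow each other's basis functions, and that lowers both the complex and the transition state by a few kcal/mol against the separated molecules.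

Where does the step lead? The ring closure has a reaction energy of -32.6 kcal/mol at ωB97M-V/def2-TZVP//B3LYP-D3(BJ)/def2-SVP in the gas phase, in electronic energy, between the separate, relaxed molecules of the two sides. The blind forecast of -15.0 kcal/mol for the reaction energy in electronic energy between the separate, relaxed molecules of the two sides at ωB97M-V/def2-TZVP//B3LYP-D3(BJ)/def2-SVP in the gas phase proved 17.6 kcal/mol too high. The path shows a reaction energy of -29.4 kcal/mol at ωB97M-V/def2-TZVP//B3LYP-D3(BJ)/def2-SVP in the gas phase, in electronic energy, between the minima at the two ends of the path. The geometry level shows a reaction energy of -26.3 kcal/mol at B3LYP-D3(BJ)/def2-SVP in the gas phase, in electronic energy, between the minima at the two ends of the path.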